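What happens, bond by bond, in `CC(C)([N+](=O)[O-])[C:3]#[CH:1].Cl[B:9](Cl)[Cl:2]>>CC(C)([N+](=O)[O-])/[C:3](=[CH:1]/[B:9](Cl)Cl)[Cl:2]`?

Start with the drawing. C1 is the alkyne end and carries the hydrogen. C3 is the other alkyne carbon, and its neighbour is a carbon bearing two methyl groups and a nitro group. B9 holds three chlorines, and Cl2 is one of them. Partner A is `[CH:1]#[C:3]C(C)(C)[N+](=O)[O-]`, which bears C1 and C3, and partner B is `Cl[B:9](Cl)[Cl:2]`, which bears Cl2 and B9. As drawn, from left to right, this step is a haloboration of an alkyne, boron and the halogen adding to one side over four centres.

Now read the two sides against each other. Two bonds form, C1-B9 and C3-Cl2, and one breaks, B9-Cl2. C1-C3 is drawn triple on the left and double on the right. The other two chlorines stay on B9. That leaves several questions open. Do the two new bonds grow at one pace? Which partner gives electrons? What does it cost to bend each partner into shape, and how high is the climb?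

For the talk of bonds that comes next, by bond order is meant the Wiberg bond order in the IAO basis, by charge the IAO charge, at B3LYP-D3(BJ)/def2-SVP. Take the saddle point, where the optimised structure has lengths of 1.68 Å for C1-B9 and 2.52 Å for C3-Cl2 and 1.94 Å for B9-Cl2 at the transition state. The bond being given up starts with a B9-Cl2 distance of 1.75 Å at the reactant end of the path.

How far has each bond come? C1-B9 has covered 65% of the way to its product bond order at the transition state. Of the other two, C3-Cl2 has covered 19% of the way to its product bond order, and B9-Cl2 has covered 33% of the way to its product bond order. C1-B9 is further along than C3-Cl2 at the transition state. In bond orders, the bond order of C1-B9 at the transition state, 0.69, is larger than that of C3-Cl2, 0.20. Where does that place the saddle point on the path? On average the three forming and breaking bonds stand at 39% of their change in bond order at the transition state, and this is an early transition state.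

Which way does charge run between the partners? Partner A has given up 0.35 e of charge at the transition state, and partner B has taken up 0.35 e of charge at the transition state. Among the atoms, C3 starts with a charge of -0.04 e on C3 at the reactant end of the path and reaches a charge of 0.20 e on C3 at the transition state. Which orbital pairing lies closer in energy? The gap from the HOMO of partner A to the LUMO of partner B at B3LYP-D3(BJ)/def2-SVP, 6.3 eV, is smaller than the gap from the HOMO of partner B to the LUMO of partner A at B3LYP-D3(BJ)/def2-SVP, 6.7 eV.

Now the height of the step. Unless something else is named, barriers are counted from the separated molecules and given in electronic energy with zero-point energy, in the gas phase, at ωB97M-V/def2-TZVP//B3LYP-D3(BJ)/def2-SVP. The calculation puts the climb at a barrier of 16.3 kcal/mol in electronic energy with zero-point energy above the separated molecules at ωB97M-V/def2-TZVP//B3LYP-D3(BJ)/def2-SVP in the gas phase.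

Which partner pays the bigger bill for bending? The electronic distortion energy of partner B at B3LYP-D3(BJ)/def2-SVP in the gas phase, 28.4 kcal/mol, is larger than that of partner A, 17.5 kcal/mol. Set against the attraction between the partners, the 17.5 kcal/mol of electronic energy to distort partner A, the 28.4 kcal/mol of electronic energy to distort partner B and the electronic interaction energy of -34.8 kcal/mol between them add up to the barrier of 11.1 kcal/mol in electronic energy above the separated molecules at B3LYP-D3(BJ)/def2-SVP in the gas phase.

And where does the step end? The path closes with a -16.7 kcal/mol reaction energy in electronic energy with zero-point energy between the separate, relaxed molecules of the two sides at ωB97M-V/def2-TZVP//B3LYP-D3(BJ)/def2-SVP in the gas phase.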